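`C=[C:2](/[CH:9]=[N:1]\O)[CH:6](C)[CH3:7]`

Ring first: at the saddle point the reacting atoms N1, H7, C7, C6, C2 and C9 form a ring of six atoms, and every bond that changes lies on it. The whole step, with labels, is `C=[C:2](/[CH:9]=[N:1]\O)[CH:6](C)[CH3:7]>>C[CH:6]=[CH2:7].C=[C:2]=[CH:9][NH:1]O`.

Reading the reactant `C=[C:2](/[CH:9]=[N:1]\O)[CH:6](C)[CH3:7]`: C2 carries the isopropyl carbon C6 on one side and the oxime carbon C9 on the other. C7 is one of the methyl carbons on C6, and H7 is a hydrogen on it. N1 is the oxime nitrogen, doubly bonded to C9 and bearing the hydroxyl group.

What has to happen, going round the ring. N1-H7 forms. C7-H7 breaks. C6-C2 breaks, so the molecule comes apart into two fragments. C6-C7 rises to a double bond, which gives propene, `[CH2:7]=[CH:6]C`. C2-C9 rises to a double bond, and C2 keeps the methylene double bond it already had, so the other fragment is an allene. C9-N1 drops to a single bond, and the nitrogen ends up with the hydroxyl group and H7, as in `C=C=CNO`.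

Note to self on the bookkeeping: the saddle point and the minima on both sides of it were optimised once, and every other level is a single point on those structures. As for conventions, the level is B3LYP-D3(BJ)/def2-SVP in the gas phase and the energies are given in electronic energy, unless something else is named; a barrier is counted from the minimum at the reactant end of the path.

Questions to carry along. How does the barrier of this one step respond when the energies are redone at another level? Which way does each shift go, and by how much?

Shifts before absolute values. Starting with the Minnesota level, set against B3LYP-D3(BJ)/def2-SVP, M06-2X/def2-TZVP//B3LYP-D3(BJ)/def2-SVP raises the barrier, counted from the minimum at the reactant end of the path, by 2.2 kcal/mol, both in electronic energy in the gas phase. For the range-separated level, set against B3LYP-D3(BJ)/def2-SVP, ωB97M-V/def2-TZVP//B3LYP-D3(BJ)/def2-SVP raises the barrier, counted from the minimum at the reactant end of the path, by 4.2 kcal/mol, both in electronic energy in the gas phase.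

How high is the barrier itself at each level? Set side by side for this saddle point, with the saddle point and the minima on both sides kept as optimised at B3LYP-D3(BJ)/def2-SVP, the barrier in electronic energy above the minimum at the reactant end of the path in the gas phase comes to 74.8 kcal/mol at B3LYP-D3(BJ)/def2-SVP, 75.8 kcal/mol at B3LYP/def2-SVP, 77.0 kcal/mol at M06-2X/def2-TZVP and 79.0 kcal/mol at ωB97M-V/def2-TZVP.

And how do the two fragments stand in energy against the reactant? At the geometry's own level the calculation finds a reaction energy in electronic energy between the minima at the two ends of the path at B3LYP-D3(BJ)/def2-SVP in the gas phase that comes to 48.7 kcal/mol. With the dispersion term left off there is a reaction energy in electronic energy between the minima at the two ends of the path at B3LYP/def2-SVP//B3LYP-D3(BJ)/def2-SVP in the gas phase that comes to 46.1 kcal/mol. The next single point yields a reaction energy in electronic energy between the minima at the two ends of the path at M06-2X/def2-TZVP//B3LYP-D3(BJ)/def2-SVP in the gas phase that comes to 45.9 kcal/mol. The remaining one has a reaction energy in electronic energy between the minima at the two ends of the path at ωB97M-V/def2-TZVP//B3LYP-D3(BJ)/def2-SVP in the gas phase that comes to 47.4 kcal/mol.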